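In `N#CC[C:8]([CH:3]=[CH2:2])=[N+:4]=[N-:5]>>N#CC[C:8]1=[CH:3][CH2:2][N:5]=[N:4]1`, which bonds change between the labelled atoms, and what does each reacting atom bear in the product?

The step drawn here, read from left to right, is a 1,5-electrocyclisation of a vinyldiazo compound to a 3H-pyrazole.

As drawn, C8 carries the diazo group, with N4 bonded to C8 and N5 at the outer end. C8 also carries two carbon groups: the vinyl group, attached through C3, and a cyanomethyl group, attached through its methylene carbon. C8 bears no hydrogen. In the vinyl group, C3 has one hydrogen and is double-bonded to C2, a methylene end with two hydrogens. The formal charges of the reactant sit in the diazo group, plus on N4 and minus on N5. The cyano group stands one carbon away from C8, and it is drawn unchanged on both sides of the arrow, as is the methylene carbon that links it to the ring carbon. The atoms that react form an open chain, with C2 at one end, then C3, C8 and N4, and N5 at the other end.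

C2-N5 forms and joins the two ends of this chain. C2-C3 drops to a single bond, and C3-C8 rises to a double bond. The carbon-nitrogen bond at C8, drawn double in the reactant, is drawn single in the product. N4-N5 is drawn as a double bond on both sides of the arrow. The product, `N#CC[C:8]1=[CH:3][CH2:2][N:5]=[N:4]1`, is a neutral five-membered ring with no formal charges. In it, C2 bears two hydrogens and N5, C3 keeps its one hydrogen, and C8 keeps the cyanomethyl group.

In this class one molecule passes through the saddle point; level, geometries and harmonic frequencies: B3LYP-D3(BJ)/def2-SVP, gas phase; both barriers count from the reactant at its lowest located minimum. Added here is the change in zero-point energy, the energy that a molecule's vibrations keep even at absolute zero. In electronic energy 25.5 kcal/mol, with zero-point energy 24.4 kcal/mol: this reaction's correction comes to -1.1 kcal/mol. Over 57 counted reactions of the class: a median of -1.0 kcal/mol, -1.2 kcal/mol to -0.8 kcal/mol for four in five. A margin of 0.2 kcal/mol around the electronic barrier less 1.0 kcal/mol took in at least four in five of these reactions: keep it for a further reaction. Here: 25.5 kcal/mol less 1.0 kcal/mol leaves 24.5 kcal/mol, against 24.4 kcal/mol computed: 0.1 kcal/mol apart, inside the margin.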